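The bonds to be made and broken, named by their atom labels, can be read from the reaction as drawn: `CO[C:8]([CH:2]=[CH2:4])=[CH2:5].O=C[C:3](Br)=[CH2:6]>>CO[C:8]1=[CH:2][CH2:4][CH2:6][C@@:3](Br)(C=O)[CH2:5]1`. As drawn, from left to right, this step is a Diels-Alder reaction. On the left stand two open-chain molecules. The diene `[CH2:4]=[CH:2][C:8](=[CH2:5])OC` is a chain of four carbons, running C4, C2, C8, C5, with the double bonds C4-C2 and C8-C5 at its two ends and a methoxy group on the inner carbon C8. The dienophile `[CH2:6]=[C:3](Br)C=O` has a methylene end, C6, double-bonded to C3, and C3 bears a bromine atom and a formyl group. On the right stands one molecule, `CO[C:8]1=[CH:2][CH2:4][CH2:6][C@@:3](Br)(C=O)[CH2:5]1`, with a six-membered ring of carbon atoms. Two new bonds close that ring: C4-C6 forms between one end of the diene and the methylene carbon of the dienophile, and C5-C3 forms between the other end of the diene and the carbon bearing the bromine. No bond breaks outright. C4-C2 drops to a single bond, C8-C5 drops to a single bond, and C6-C3 drops to a single bond. C2-C8 rises to a double bond, the one carbon-carbon double bond of the ring. C3 is now a ring carbon with four different groups on it, and the product is drawn with one defined configuration there. Reaction energies are differences between the separate, relaxed molecules of the two sides; the geometries come from B3LYP-D3(BJ)/def2-SVP and stay the same at both levels; electronic energies in the gas phase are used throughout. For this step the calculation gives a reaction energy of -49.1 kcal/mol at B3LYP-D3(BJ)/def2-SVP and of -41.3 kcal/mol at B3LYP-D3(BJ)/def2-TZVP, a shift of +7.8 kcal/mol. Over 4,069 counted steps of this class, the same change of level shifts the reaction energy by +7.6 kcal/mol in the median, by +5.0 kcal/mol to +8.9 kcal/mol in eight of ten; this step is among those counted and lies inside that span. With a further step of this class in hand, its reaction energy at B3LYP-D3(BJ)/def2-SVP plus 7.6 kcal/mol stands for the one at B3LYP-D3(BJ)/def2-TZVP, give or take 2.6 kcal/mol, as far as that span reaches from the median; what the margin covers is the shift's spread among the counted steps, not the error of either level. This step by the rule: -49.1 kcal/mol plus 7.6 kcal/mol comes to -41.5 kcal/mol; the value computed at B3LYP-D3(BJ)/def2-TZVP is -41.3 kcal/mol, 0.2 kcal/mol away, inside the margin.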